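`c1ccc([C:8]2=[N:6][C@H:5](C3CC3)[CH2:7]2)cc1`

A phenyl group sits on C8 and a cyclopropyl group on C5, and these two are the only groups other than hydrogen on the reacting atoms. C5 also carries one hydrogen and is the stereocentre of the reactant, C7 is a methylene carbon with two hydrogens, and N6 carries neither hydrogen nor any group. The whole reaction is `c1ccc([C:8]2=[N:6][C@H:5](C3CC3)[CH2:7]2)cc1>>c1ccc([C:8](/[N:6]=[CH:5]\C2CC2)=[CH2:7])cc1`. The reactant, `c1ccc([C:8]2=[N:6][C@H:5](C3CC3)[CH2:7]2)cc1`, is a neutral molecule built on a four-membered ring of three carbons and one nitrogen, and that ring holds one double bond. Its atoms run through C8, N6, C5 and C7 in that order, and the double bond lies at the phenyl-bearing carbon.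

The ring opens in a single step, in which C7-C5 breaks. In the same step C7-C8 rises to a double bond, N6-C5 rises to a double bond, and C8-N6 drops to a single bond. Of the four bonds of the ring, one is lost, and the other three remain as links of an open chain. The product, `c1ccc([C:8](/[N:6]=[CH:5]\C2CC2)=[CH2:7])cc1`, has that chain running from C7 through C8 and N6 to C5, with two double bonds joined through the single bond at the nitrogen. C7 is now a terminal methylene end. The phenyl group stays on C8, which is the inner carbon of the new carbon-carbon double bond. The cyclopropyl group stays on C5, which keeps its one hydrogen and, as a doubly bonded carbon, is a stereocentre no longer. As drawn, C8 and the cyclopropyl group stand on the same side of the new carbon-nitrogen double bond. The phenyl ring and the three-membered ring both pass into the product intact. The product is an isomer of the reactant, with the same atoms in an open chain.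

For this reaction's class there is a card, counted over 35 reactions that we computed ourselves; as drawn, each is a four-electron ring opening of a 1-azetine, and each has a path that joins its two ends; all of them are computed here along the path that forms the new stereogenic double bond in the (Z) form, start from a 2-methoxy-1-azetine with a group at position 4, a 2-phenyl-1-azetine with a group at position 4, a 4-methyl-1-azetine with a group at position 2 or a 1-azetine with a group at position 3, and have 11 to 15 non-hydrogen atoms in all. A barrier counts from the minimum at the reactant end of the path; all energies are electronic, at ωB97M-V/def2-TZVP//B3LYP-D3(BJ)/def2-SVP in the gas phase. The card's barriers have a median of 41.9 kcal/mol; eight of ten lie between 37.4 kcal/mol and 43.8 kcal/mol. The card's test on itself: each member is left out in turn and given the median of the others; the mean absolute error is 1.8 kcal/mol, and 69% of the estimates lie within two kcal/mol. This reaction's own estimate, made without it, is 42.0 kcal/mol. Calculated, the barrier is 40.2 kcal/mol. This barrier lies inside the span in which eight of ten of the card's barriers lie. The estimate came out 1.8 kcal/mol too high, a miss about as large as the card's mean error of 1.8 kcal/mol. At the saddle point, C7-C5 measures 2.15 Å to 2.23 Å in eight of ten of the card's reactions, 2.16 Å by the card's estimate and 2.15 Å in the calculation. As judged by how far its bonds have changed, the saddle point is central.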